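How far does the barrier of this step move between two kinds of calculation, and what do I allow for on a next step of its class?

Take the groups as they stand in the drawing: `CC[n:4]1[n:9][c:8](-c2cccc(Cl)c2)[o:5][c:6]1=O>>CC[N-:4][N+:9]#[C:8]c1cccc(Cl)c1.O=[C:6]=[O:5]`. As drawn, from left to right, this step is a loss of carbon dioxide from a 1,3,4-oxadiazol-2(3H)-one to a nitrile imine.

The reactant is a neutral five-membered ring, and its atoms run N4, N9, C8, O5, C6 and back to N4. N4 carries an ethyl group. C8 carries a chlorophenyl ring, with the chlorine meta to the ring carbon joined to C8. C6 stands between N4 and O5 and carries a carbonyl oxygen outside the ring. N9 has no substituent: written with localised bonds, it is double-bonded to C8 and single-bonded to N4.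

Two bonds of the ring break, C8-O5 and N4-C6. Those two cuts free the pair O5 and C6, which departs with the carbonyl oxygen as carbon dioxide. In that molecule, C6-O5 rises to a double bond, and C6 bears two oxygens and nothing else. The other product is an open chain. C8-N9 is drawn there as a triple bond, N9 bears a positive formal charge, and N4, joined to N9 and the ethyl group alone, bears a negative formal charge.

Both barriers are electronic energies in the gas phase, counted from the reactant at its lowest located minimum, on geometries from B3LYP-D3(BJ)/def2-SVP. 55.1 kcal/mol at B3LYP-D3(BJ)/def2-SVP, 52.2 kcal/mol at B3LYP-D3(BJ)/def2-TZVP: this step's barrier moves by -2.9 kcal/mol between the two. In its class, 92 steps computed alike, the same change comes to -2.8 kcal/mol in the median and to between -3.2 kcal/mol and -2.5 kcal/mol in eight of ten: this step lies inside that span. For a next step computed alike expect the barrier at B3LYP-D3(BJ)/def2-TZVP within 0.4 kcal/mol of its barrier at B3LYP-D3(BJ)/def2-SVP plus the class's median: eight of ten or more of the counted steps lay inside. Left as it stands, this step's 55.1 kcal/mol at B3LYP-D3(BJ)/def2-SVP lies 2.9 kcal/mol from its barrier at B3LYP-D3(BJ)/def2-TZVP; adding the median gives 52.3 kcal/mol and leaves 0.1 kcal/mol: within the allowance. This step is itself among the 92 steps counted. This step's barrier is better taken from ωB97M-V/def2-TZVP, which on the same geometries gives 61.3 kcal/mol.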